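`COC[C:5](COC)=[S+:9][O-:3].C[C:7]#[CH:8]`

Two methoxymethyl groups sit on C5, the carbon of the sulfine, a methyl group sits on C7 of propyne, and C8, the other alkyne carbon, carries one hydrogen: `COC[C:5](COC)=[S+:9][O-:3].C[C:7]#[CH:8]>>COC[C:5]1(COC)[S:9][O:3][C:7](C)=[CH:8]1`. As drawn, from left to right, this step is a 1,3-dipolar cycloaddition of a sulfine (a thiocarbonyl oxide) to an alkyne. In the sulfine, C5 is double-bonded to S9, and S9 is bonded to O3; S9 bears a formal positive charge and O3 a formal negative one. Each methoxymethyl group is joined to C5 through its methylene carbon, which carries the methoxy oxygen. Propyne brings the triple bond C7-C8. Two bonds form: C5-C8 joins the sulfine carbon to the alkyne carbon that bears the hydrogen, and O3-C7 joins the sulfine oxygen to the alkyne carbon that bears the methyl group. C5-S9 drops to a single bond, and C7-C8 is drawn double in the product. S9 and O3 carry no formal charge there. The product is a five-membered ring, C5, C8, C7, O3 and S9 in that order. Every barrier is taken from the separated molecules; the level is B3LYP-D3(BJ)/def2-SVP throughout, and the kind of energy is electronic; no structure was relaxed in a solvent model: each such model acts on the gas-phase geometries as they are. This step's barrier stands at 9.3 kcal/mol in the gas phase and at 11.0 kcal/mol in a conductor-like polarizable continuum model of toluene: the change of medium shifts the barrier by +1.7 kcal/mol. With 695 steps of this class counted, the barrier shifts by a median of +1.7 kcal/mol, in eight of ten steps by +0.9 kcal/mol to +2.3 kcal/mol; this step is one of the counted; it lies within that span. Should a further step of the class come up, the barrier in the gas phase plus 1.7 kcal/mol serves as the estimate of the one in the conductor-like model of toluene, in most cases within 0.8 kcal/mol, the span's greatest distance from the median; what the margin covers is the shift's spread among the counted steps, not a model's error. For the step at hand, 9.3 kcal/mol plus 1.7 kcal/mol gives 11.0 kcal/mol, the very value computed in the conductor-like model of toluene, to the tenth; without the 1.7 kcal/mol of the rule the gap is 1.7 kcal/mol.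

How often such an estimate holds was counted on some computed cases of the class; for further cases it may hold less often.

The def2-SVP basis is too small for the bonds of oxidised sulfur. On the same geometries the more reliable ωB97M-V/def2-TZVP gives this step a gas-phase barrier of 19.7 kcal/mol.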